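`O=[S@:2]1[CH2:7][CH:8]=[CH:6][C@H:1](c2cccc(F)c2)[O:4]1`

What becomes of the six-membered ring in this molecule when it comes apart?

Take the ring in which the bonds change: six atoms, S2, C7, C8, C6, C1 and O4, in the step `O=[S@:2]1[CH2:7][CH:8]=[CH:6][C@H:1](c2cccc(F)c2)[O:4]1>>O=[S:2]=[O:4].Fc1cccc(/[CH:1]=[CH:6]/[CH:8]=[CH2:7])c1`. As drawn, from left to right, this step is a retro-hetero-Diels-Alder loss of sulfur dioxide from a sultine to a diene. On the left stands one molecule, the sultine, a cyclic structure closed by sulfur and oxygen side by side. S2 is bonded in the ring to C7 and to O4, and it also carries a doubly bonded oxygen outside the ring. C7 is a methylene carbon. C8-C6 is the double bond of the ring. C1 is bonded to O4 in the ring, and it bears a phenyl group with fluorine in the meta position. On the right stand two molecules: sulfur dioxide, made up of S2, O4 and the oxygen outside the ring, and the diene, a chain of C1, C6, C8 and C7 with C7 as its methylene end. C7-S2 breaks. C1-O4 breaks. O4-S2 rises to a double bond. C7-C8 rises to a double bond, and so does C6-C1, which is drawn trans. C8-C6 drops to a single bond. S2 and C1 are both drawn as stereocentres on the left, and neither is one on the right. Each reaction energy is the difference between the separate, relaxed molecules of the two sides: what the product side has, less what the reactant side has; in this class one molecule becomes two; energies, geometries and harmonic frequencies alike come from B3LYP-D3(BJ)/def2-SVP, gas phase; each species counts as an ideal gas at 1 atm, 298.15 K. This step has an electronic reaction energy of 9.4 kcal/mol; in free energy it stands at -6.1 kcal/mol: a correction of -15.5 kcal/mol. The entropy term alone comes to -13.4 kcal/mol: two molecules move and turn freely where one did, and what was vibration is now free motion; the rest of the correction, -2.1 kcal/mol, is zero-point energy and thermal enthalpy. For the 8,144 computed steps of whatever class in which one molecule becomes two, the largest with 24 non-hydrogen atoms, -15.1 kcal/mol is the median correction, and from -17.1 kcal/mol to -13.3 kcal/mol lie four in five; so a step of no known class is estimated by its electronic reaction energy less 15.1 kcal/mol, with 2.0 kcal/mol as the margin. That margin comes from the steps counted, most of which lose a small molecule, and does not hold for every class: many steps that split a molecule take off about 18 kcal/mol. The 326 steps counted for this class have their median correction at -16.3 kcal/mol, and four in five of the corrections lie between -17.0 kcal/mol and -15.7 kcal/mol; the step told here stands over that range. With the class known, take 16.3 kcal/mol off a further step's electronic reaction energy to get the one in free energy, with a margin of 0.7 kcal/mol, that range's farthest reach from its median; both margins are on the correction between the two kinds of energy, neither on the level's own error. The coarser rule, worked on this step, gives -5.7 kcal/mol where the calculation has -6.1 kcal/mol: 0.4 kcal/mol apart, inside the coarser rule's margin of 2.0 kcal/mol. The class's rule, worked likewise: 9.4 kcal/mol less 16.3 kcal/mol gives -6.9 kcal/mol, 0.8 kcal/mol from the computed -6.1 kcal/mol, outside the class's margin of 0.7 kcal/mol; the nearer estimate is the coarser one.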